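`O=[C:1]=[CH:7]F.CC(C)(C)[CH:6]=[O:9]>>CC(C)(C)[C@@H:6]1[C@H:7](F)[C:1](=O)[O:9]1`

`O=[C:1]=[CH:7]Cl.CC(C)(C)[CH:6]=[O:9]>>CC(C)(C)[C@@H:6]1[C@H:7](Cl)[C:1](=O)[O:9]1`

The two reactions shown share their class: either one, taken from left to right as drawn, is a [2+2] cycloaddition of a ketene with a carbonyl compound to a beta-lactone.

The fluoro member and the chloro member share one aldehyde partner, with its tert-butyl group on C6, and one set of bond changes. On the left-hand side of each reaction stand two separate molecules: a ketene, in which C7 is doubly bonded to C1, and the aldehyde, in which C6 is doubly bonded to O9. On the right-hand side stands a single molecule, built on a four-membered ring of C6, C7, C1 and O9, with a carbonyl oxygen on C1. Two bonds form, and they close this ring: C7-C6 is a new bond, and C1-O9 is a new bond. The double bonds of the left-hand side are gone from these positions: C7-C1 drops to a single bond, and C6-O9 drops to a single bond. The one group that is changed is the halogen on C7, a fluorine atom in the fluoro member and a chlorine atom in the chloro member. On the left-hand side it sits directly on C7, the ketene carbon whose bonds change. On the right-hand side it sits on that same atom, now a ring carbon bonded to C1 and C6.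

Two reaction energies within 1.0 kcal/mol of each other are too close to call; otherwise the more negative one is named as the lower; the four reaction energies are electronic energies, computed for the gas phase; a reaction energy is, for both members, the difference between the separate, relaxed molecules of the two sides, left-hand side subtracted from right-hand side; structures are not part of the comparison: reactants and products are those optimised at B3LYP-D3(BJ)/def2-SVP for both levels. For the reaction energy at B3LYP/def2-SVP the calculation returns -39.5 kcal/mol for the fluoro member and -29.8 kcal/mol for the chloro member; the difference comes to 9.7 kcal/mol, and the lower value belongs to the fluoro member. The fluoro member has a reaction energy of -44.8 kcal/mol at B3LYP-D3(BJ)/def2-SVP, the chloro member one of -36.6 kcal/mol: a difference of 8.2 kcal/mol, and the fluoro member lies lower. The chloro member's reaction energy less the fluoro member's equals the energy of an exchange on paper, in which the chloro member's reaction runs forwards and the fluoro member's backwards. The fluoro member's reaction energy shifts by -5.3 kcal/mol between B3LYP/def2-SVP and B3LYP-D3(BJ)/def2-SVP; the chloro member's shifts by -6.8 kcal/mol: the difference goes from +9.7 kcal/mol to +8.2 kcal/mol, a change of 1.5 kcal/mol. Within the class (461 counted pairs from 357 reactions), signs aside, the median is 5.4 kcal/mol for a reaction energy's shift and 0.9 kcal/mol for a difference's change, and 1.5 kcal/mol bounds the change in eight pairs out of ten; of 396 pairs with a lower member at B3LYP/def2-SVP, that member is still the lower at B3LYP-D3(BJ)/def2-SVP in 379, the other one in none, and the call is too close in 17; this pair was itself counted for the class. Given a further pair from this class, carry the difference at B3LYP/def2-SVP over unchanged; eight times out of ten the difference at B3LYP-D3(BJ)/def2-SVP lies within 1.5 kcal/mol of that; the lower member stays the lower in 379 of 396 pairs that can be ranked; single reaction energies are shifted at least twice as much, 5.4 kcal/mol against 0.9 kcal/mol in the median; whether either level is right in itself, these counts do not say. This pair's own difference changes by 1.5 kcal/mol between the two settings, within the rule's 1.5 kcal/mol; and the fluoro member keeps the lower reaction energy from B3LYP/def2-SVP to B3LYP-D3(BJ)/def2-SVP.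

How often such an estimate holds was counted on some computed cases of the class; for further cases it may hold less often.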